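`CC[C@H:5]1[S:1][CH:3]=[C:2]1C`

An ethyl group and a hydrogen sit on C5, a methyl group sits on C2, and C3 carries a hydrogen in the reaction `CC[C@H:5]1[S:1][CH:3]=[C:2]1C>>CC/[CH:5]=[C:2](\C)[CH:3]=[S:1]`. The step drawn here, read from left to right, is a four-electron ring opening of a 2H-thiete. The reactant is a four-membered ring of S1, C3, C2 and C5, with its double bond between C3 and C2, and C5 is a stereocentre. The product is an open chain, a thioaldehyde in which the sulfur S1 is bound to C3 alone. The S1-C5 bond breaks, and no new bond joins a pair of atoms that were unconnected in the reactant. C3-C2 drops to a single bond. S1-C3 rises to a double bond, and C2-C5 rises to a double bond. The ethyl and methyl groups are drawn cis across C2-C5, and C5 is no stereocentre in the product. Reaction energies are differences between the reactant and the product, each at its lowest located minimum; electronic energies in the gas phase are used throughout; one set of geometries, optimised at B3LYP-D3(BJ)/def2-SVP, serves both levels. This step's reaction energy reads -3.7 kcal/mol at M06-2X/def2-TZVP and -2.4 kcal/mol at ωB97M-V/def2-TZVP: the reaction energy shifts by +1.3 kcal/mol. Over 106 counted steps of this class, the shift has a median of +1.4 kcal/mol, eight of ten from +0.6 kcal/mol to +2.1 kcal/mol; this step, one of those counted, lies inside that span. Given a further step of the class, add 1.4 kcal/mol to the value at M06-2X/def2-TZVP, and the result estimates that step's reaction energy at ωB97M-V/def2-TZVP, give or take 0.8 kcal/mol, as far as that span reaches from the median; the margin is on the shift between the two levels alone, not on how accurate either level is; a margin of more than half the median (0.8 kcal/mol on 1.4 kcal/mol) leaves the sign of the shift settled in eight cases of ten and its size open between +0.6 kcal/mol and +2.1 kcal/mol: what carries over is which way, not how far. This step by the rule: -3.7 kcal/mol plus 1.4 kcal/mol comes to -2.3 kcal/mol, where ωB97M-V/def2-TZVP gives -2.4 kcal/mol; the difference, 0.1 kcal/mol, is inside the margin; without the median shift the two values lie 1.3 kcal/mol apart.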